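In the step `CC(C)(C)[C:3](=[CH2:8])[CH2:7][O:4][C:1](C(F)(F)F)=[NH:9]>>CC(C)(C)[C:3]([CH2:8][NH:9][C:1](C(F)(F)F)=[O:4])=[CH2:7]`, which bonds change, what barrier does the calculation give, and what allowance does a next step of the same class need? In the reactant `[CH2:8]=[C:3]([CH2:7][O:4][C:1](=[NH:9])C(F)(F)F)C(C)(C)C`, C1 bears a trifluoromethyl group, a double bond to the nitrogen N9, which carries one hydrogen, and a single bond to O4. C3 bears a tert-butyl group, a single bond to the methylene carbon C7, which holds O4, and a double bond to the terminal methylene carbon C8. The step drawn here, read from left to right, is a [3,3]-sigmatropic rearrangement of an allylic imidate to an amide (the Overman type). In the product `[CH2:7]=[C:3]([CH2:8][NH:9][C:1](=[O:4])C(F)(F)F)C(C)(C)C`, N9 holds C8 through the new bond N9-C8, and O4-C7 is lost. C1-O4 rises to a double bond, and N9-C1 drops to a single bond, giving C1 a carbonyl oxygen and N9 a link to C8 in place of its double bond. C7-C3 rises to a double bond and C3-C8 drops to a single bond, which makes C7 the terminal methylene carbon. At the saddle point, N9, C1, O4, C7, C3 and C8 form a ring of six atoms, in the chair shape. On geometries from B3LYP-D3(BJ)/def2-SVP throughout: electronic energies in the gas phase, with barriers from the reactant at its lowest located minimum. 31.5 kcal/mol at B3LYP-D3(BJ)/def2-SVP, 29.9 kcal/mol at B3LYP-D3(BJ)/def2-TZVP: this step's barrier moves by -1.6 kcal/mol between the two. In its class, 211 steps computed alike, the same change comes to -1.4 kcal/mol in the median and to between -2.4 kcal/mol and 0.0 kcal/mol in eight of ten: this step lies inside that span. For a next step of this class computed alike: add the class's median to the barrier at B3LYP-D3(BJ)/def2-SVP and allow for 1.4 kcal/mol: in eight of ten or more of these steps the sum lay that near the barrier at B3LYP-D3(BJ)/def2-TZVP. This step itself: 31.5 kcal/mol at B3LYP-D3(BJ)/def2-SVP against 29.9 kcal/mol at B3LYP-D3(BJ)/def2-TZVP, 1.6 kcal/mol apart; with the median added 30.1 kcal/mol, 0.2 kcal/mol apart: within the allowance. This step is one of the 211 steps counted.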